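Hydrogen member: `[CH2:2]=[N+:8]=[N-:6].N#CC[C:9]#[CH:3]>>N#CC[C:9]1=[CH:3][N:6]=[N:8][CH2:2]1`

Phenyl member: `c1ccc([CH:2]=[N+:8]=[N-:6])cc1.N#CC[C:9]#[CH:3]>>N#CC[C:9]1=[CH:3][N:6]=[N:8][C@H:2]1c1ccccc1`

Read from left to right, both reactions drawn here are of one class: each is a 1,3-dipolar cycloaddition of a diazo compound to an alkyne.

One swap separates the two: C2 carries a hydrogen in the hydrogen member and a phenyl group in the phenyl member. Everything else in the reactants is identical. The diazo partner is diazomethane in the hydrogen member and phenyldiazomethane in the phenyl member. Both have the chain C2, N8, N6, drawn with a double bond from C2 to N8 and another from N8 to N6, a formal plus on N8 and a formal minus on N6. The other partner is the same terminal alkyne in both: C3 is the end carbon with its hydrogen, triple-bonded to C9, and C9 carries a methylene leading to a cyano group. Two bonds form: C2-C9 and N6-C3. No bond is drawn as breaking outright. C2-N8 drops to a single bond, and C9-C3 goes from triple to double. The phenyl group stands directly on a reacting atom: C2 is one end of the new C2-C9 bond. Each product is a five-membered ring of C2, C9, C3, N6 and N8, with double bonds between C9 and C3 and between N6 and N8, and no formal charges. The cyanomethyl arm stays on C9. C2 is a ring methylene in the hydrogen member's product; in the phenyl member's product it bears one hydrogen and the phenyl group, and is drawn as a stereocentre.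

A barrier means, for both members, the height above the separated molecules; each structure is the one optimised at B3LYP-D3(BJ)/def2-SVP, whatever the level of its energy; no lower barrier is named where the two lie within 1.0 kcal/mol; the kind of energy and the medium stay the same throughout: electronic energy, in the gas phase.

For the hydrogen member the barrier at B3LYP-D3(BJ)/def2-SVP is 11.5 kcal/mol, for the phenyl member it is 9.0 kcal/mol; between the two lies a gap of 2.5 kcal/mol, the phenyl member being the lower.

The hydrogen member's barrier stands at 13.6 kcal/mol and the phenyl member's at 11.5 kcal/mol at B3LYP-D3(BJ)/def2-TZVP: the two lie 2.1 kcal/mol apart, and the phenyl member has the lower barrier.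

With the change of level the hydrogen member's barrier moves by +2.1 kcal/mol and the phenyl member's by +2.5 kcal/mol; the phenyl member's barrier less the hydrogen member's makes a gap of -2.5 kcal/mol before the change and of -2.1 kcal/mol after, a move of 0.4 kcal/mol.

Across 327 counted pairs of 313 reactions in this class, a single barrier moves by a median of 2.4 kcal/mol, the gap of a pair by a median of 0.4 kcal/mol, signs left aside; eight of ten gaps stay within 1.0 kcal/mol; 226 of the pairs have a gap that is called at B3LYP-D3(BJ)/def2-SVP: at B3LYP-D3(BJ)/def2-TZVP the order is kept in 201 of these, turned round in 1 and too close to call in 24; this pair is among those counted.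

Where a further pair of the class comes in, what the gap is at B3LYP-D3(BJ)/def2-SVP serves as the estimate at B3LYP-D3(BJ)/def2-TZVP, and eight of ten stay within 1.0 kcal/mol of that; a barrier by itself moves by 2.4 kcal/mol in the median, at least twice as far as a gap (0.4 kcal/mol); the 1.0 kcal/mol comes from the spread of the gaps' moves and says nothing of the error of either level.

This pair's own move of the gap, 0.4 kcal/mol, lies within the 1.0 kcal/mol that covers eight cases of ten; the pair's order holds: the phenyl member has the lower barrier at B3LYP-D3(BJ)/def2-SVP and at B3LYP-D3(BJ)/def2-TZVP.

How often such an estimate holds was counted on some computed cases of the class; for further cases it may hold less often.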